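The bonds at stake in `O=C[C@H]1[C@H](Cl)[C@@H:5]2[CH:7]=[CH:8][C@H:2]1[C:1](=O)[O:9]2>>O=[C:1]=[O:9].O=C[C@H]1[C@H](Cl)[CH:5]=[CH:7][CH:8]=[CH:2]1` are two, and both break: C2-C1 and C5-O9. No new link joins atoms that were apart in the reactant. The reactant contains a ring of six carbon atoms, which carries a chlorine atom and a formyl group on neighbouring carbons and holds one carbon-carbon double bond. C2 and C5 belong to this ring and are joined a second way, through an ester unit: C2 carries the carbonyl carbon C1, C5 carries the oxygen O9, and C1 and O9 are bonded to each other. C2 has the formyl-bearing carbon as a neighbour, and C5 has the chlorine-bearing carbon. The alkene carbons C8 and C7 link C2 to C5 along the other side of the ring, and each of C2 and C5 bears one hydrogen. As these two bonds break, C1 and O9 leave as carbon dioxide, in which O9-C1 rises to a double bond. In the remaining ring, C2-C8 and C7-C5 each rise to a double bond and C8-C7 drops to a single bond, giving a ring diene in which C2 and C5 are alkene carbons.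

Of this reaction's class 34 reactions are computed by us and summarised on a card (the numbers of one class's reactions, counted together); each is, as drawn, a retro-Diels-Alder loss of carbon dioxide from the bicyclic adduct of a 2-pyrone and an alkene; without exception they start from the adduct of 2-pyrone and an (E)-1,2-disubstituted alkene. Energies are electronic energies at ωB97M-V/def2-TZVP//B3LYP-D3(BJ)/def2-SVP in the gas phase; a barrier counts from the minimum at the reactant end of the path. Eight of ten barriers of the card lie between 38.1 kcal/mol and 40.4 kcal/mol; the median is 39.5 kcal/mol. For a member left out, the estimate by the others' median lies 0.8 kcal/mol from its calculated barrier on the mean; it comes within two kcal/mol for 94% of the members. For this reaction, left out of the count, the card says 39.5 kcal/mol. Calculated, this reaction's barrier is 38.7 kcal/mol. This barrier lies inside the span in which eight of ten of the card's barriers lie. At 0.8 kcal/mol too high, the estimate's miss is about as large as the card's mean error of 0.8 kcal/mol. At the saddle point, for C2-C1 the card's middle eight tenths run from 1.77 Å to 1.81 Å, the card's estimate is 1.79 Å, the calculated length 1.78 Å; for C5-O9 the card's middle eight tenths run from 2.15 Å to 2.21 Å, the card's estimate is 2.18 Å, the calculated length 2.19 Å.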